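The bonds that have to be made and broken are read off the atom labels of the reaction `C/[N+:4]([CH2-:5])=[CH:6]\C#N.COC[CH:8]=[CH2:7]>>COC[C@@H:8]1[CH2:5][N:4](C)[C@@H:6](C#N)[CH2:7]1`. As drawn, from left to right, this step is a 1,3-dipolar cycloaddition of an azomethine ylide to an alkene. Two bonds form, C6-C7 and C5-C8, and no bond breaks outright. The ylide `C/[N+:4]([CH2-:5])=[CH:6]\C#N` carries its three reacting atoms in a row: C5, N4 and C6. C5 is a methylene carbon with a formal negative charge, joined by a single bond to N4. N4 bears the formal positive charge and a methyl group, and is joined by a double bond to C6. C6 bears one hydrogen and the cyano group; as drawn, the double bond places the cyano group cis to the methyl group on N4 and trans to C5. The alkene `COC[CH:8]=[CH2:7]` brings C7 and C8. C7 is the unsubstituted methylene end. C8 bears one hydrogen and the methoxymethyl group, whose ether oxygen stands one carbon away from the reacting atom. The labels pair the ends: C6, the carbon with the cyano group, bonds to C7, and C5 bonds to C8, the carbon with the methoxymethyl group. C7-C8 drops to a single bond, and the carbon-nitrogen double bond of the ylide is a single bond in the product. The new ring has five members, N4, C5, C8, C7 and C6, with a neutral tertiary amine nitrogen at N4, and C6 and C8 are now stereocentres, each with one hydrogen and its substituent. The transition state of this step is of exo shape. On geometries from B3LYP-D3(BJ)/def2-SVP throughout: electronic energies in the gas phase, with barriers from the complex of the two partners. Counted from the separated molecules this step's barrier at B3LYP-D3(BJ)/def2-SVP is negative, -2.5 kcal/mol: the two first bind to a complex 8.0 kcal/mol below them, and the saddle point still lies below where they started; so the barriers here count from that complex. Keep basis-set superposition in mind: with a double-zeta basis, partners that sit close use each other's basis functions, so the complex and the saddle point both come out a few kcal/mol too low relative to the separated molecules. +1.2 kcal/mol: by so much this step's barrier moves from B3LYP-D3(BJ)/def2-SVP, 5.5 kcal/mol, to ωB97M-V/def2-TZVP, 6.7 kcal/mol. Eight of ten of the 308 steps of its class computed alike show a move between +0.4 kcal/mol and +2.5 kcal/mol, with a median of +1.5 kcal/mol: this step lies inside that span. For a next step of this class computed alike: add the class's median to the barrier at B3LYP-D3(BJ)/def2-SVP and allow for 1.1 kcal/mol: in eight of ten or more of these steps the sum lay that near the barrier at ωB97M-V/def2-TZVP. For this step the sum is 7.0 kcal/mol and the barrier at ωB97M-V/def2-TZVP 6.7 kcal/mol: 0.3 kcal/mol apart, within the allowance; with nothing added the two barriers lie 1.2 kcal/mol apart; this step is itself among the 308 steps counted.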